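The reaction as drawn is `N#Cc1cccc([N:1]=[N+:7]=[N-:5])c1.c1cc([C:3]#[CH:6])co1>>N#Cc1cccc(-[n:1]2[n:7][n:5][cH:6][c:3]2-c2ccoc2)c1`. On the azide, N1 carries a benzene ring, and that ring bears a cyano group in the meta position. N7 is the central nitrogen of the chain, with a formal positive charge, and N5 is its terminal nitrogen, with a formal negative charge and no substituent. On the alkyne, C3 carries a furan ring, joined through a ring carbon that is one atom removed from the ring oxygen. C6 is the terminal carbon of the alkyne and bears a hydrogen. The drawing joins N1 to C3 and N5 to C6. Two bonds form, N1-C3 and N5-C6. The product holds a five-membered ring of three nitrogen atoms and two carbon atoms, with the benzene ring and the furan ring on neighbouring ring atoms. The hydrogen stays on C6, next to N5 in that ring. The atoms of N1-N7, N7-N5 and C3-C6 stay bonded to each other and stand in the ring of the product.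

As drawn, from left to right, this step is a 1,3-dipolar cycloaddition of an azide to an alkyne.

What stays open is where on the path the transition state lies, how high it stands and how the two new bonds divide their change along the way. Unless something else is named, an energy here is an electronic energy at B3LYP-D3(BJ)/def2-SVP in the gas phase and a barrier is counted from the complex of the two partners. Bond orders are Wiberg bond orders in the IAO basis. Attention goes to the atoms N1, C3, N5 and C6: once 25% of the stretch of the path in which the bonds change lies behind, the electronic energy at B3LYP-D3(BJ)/def2-SVP in the gas phase has come to 21.2 kcal/mol above the complex of the two partners; N1-C3 measures 2.35 Å (bond order 0.19), N5-C6 measures 2.07 Å (0.35). Where does the transition state lie? The transition state lies at 27% of the stretch of the path in which the bonds change. How high is the barrier? The calculation gives a barrier of 21.2 kcal/mol at B3LYP-D3(BJ)/def2-SVP in the gas phase, in electronic energy, above the complex of the two partners. Beside it stands a barrier of 26.0 kcal/mol at ωB97M-V/def2-TZVP//B3LYP-D3(BJ)/def2-SVP in the gas phase, in electronic energy, above the complex of the two partners. How far have the forming bonds come at the transition state? Early or late is judged here by the bond orders: on average the two forming bonds have come 22% of their way at the transition state (early under 40%, late over 60%), which makes it early; the place on the way, in per cent of the stretch, is a second measure.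

Do the two new bonds change together or one after the other? Along the path N1-C3 lags behind N5-C6. At which points of the stretch does each bond reach the middle of its change? N5-C6 has made half of its change by 44% of the stretch of the path in which the bonds change, and N1-C3 has made half of its change by 63% of that stretch. Along the path the bonds change in one stage.

Back at N1-C3 and N5-C6, once 98% of the stretch of the path in which the bonds change lies behind, the electronic energy at B3LYP-D3(BJ)/def2-SVP in the gas phase has come to 45.2 kcal/mol below the complex of the two partners; N1-C3 measures 1.47 Å (bond order 1.12), N5-C6 measures 1.38 Å (1.29). From the point at 98% of that stretch the energy has 14.2 kcal/mol yet to fall to the minimum at the product end of the path. The step has a -59.4 kcal/mol reaction energy at B3LYP-D3(BJ)/def2-SVP in the gas phase, in electronic energy, between the minima at the two ends of the path.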